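`CC[C:1]1=[CH:9][C@H:4](C)[O:2][C:5](=O)[CH2:3]1`

How does this ring lose carbon dioxide, and how high is the barrier on the way?

Good question, and it is best answered slowly, from the drawing onward. Begin at C1, which carries the ethyl group and is doubly bonded to C9. C9 bears one hydrogen and is joined to C4, which carries the methyl group and one hydrogen. C4 is bonded to the ring oxygen O2, and O2 is bonded to C5, the carbonyl carbon. C5 is joined to the methylene carbon C3, and C3 is joined back to C1, so the ring has six atoms. The labelled step is `CC[C:1]1=[CH:9][C@H:4](C)[O:2][C:5](=O)[CH2:3]1>>CC[C:1](/[CH:9]=[CH:4]/C)=[CH2:3].O=[C:5]=[O:2]`. The right-hand side holds two molecules: a diene, with C3 as its methylene end and the methyl group on C4, and carbon dioxide, built from C5, O2 and the carbonyl oxygen.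

Now read off what has to change. C3-C5 breaks, and C4-O2 breaks. C3-C1 rises to a double bond, C9-C4 rises to a double bond, and O2-C5 rises to a double bond. C1-C9 drops to a single bond. The step drawn here, read from left to right, is a retro-hetero-Diels-Alder loss of carbon dioxide from a 3,6-dihydro-2-pyranone to a diene.

Before we look at any number, it helps to hear what a forecaster expected from these structures alone. Nothing in them should require an intermediate, so the forecaster expected one passage over one transition state. The forecaster reasoned that C4-O2 would be the weaker of the two breaking bonds. It expected the methyl group and the adjacent double bond to stabilize partial positive character at C4 as that bond loosened. The forecaster mistakenly thought that C3-C5 had no such help (C3 lacks the methyl group but is also adjacent to the double bond), so it expected C4-O2 to change first and C3-C5 to follow within the same passage. The forecaster judged that breaking two bonds for the conjugation of a diene and a second carbon-oxygen double bond would be costly but not prohibitive. The two ends of the reaction should lie close in energy, so the forecaster expected a central transition state with both bonds stretched but not completely.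

Now we can turn to the calculation, and two conventions come with it. Unless something else is named, an energy here is an electronic energy at B3LYP-D3(BJ)/def2-SVP in the gas phase, and a barrier is counted from the minimum at the reactant end of the path. Bond orders are Wiberg bond orders in the IAO basis and charges are IAO charges.

Take the overall shape of the reaction to begin with. The blind forecast that the path would run in one stage holds: the path has a single stage.

So there is one top to find. Where does the transition state lie? In the calculation, the transition state comes at 53% of the stretch of the path in which the bonds change. What do the two breaking bonds look like at that point? At 53% of the stretch of the path in which the bonds change the electronic energy at B3LYP-D3(BJ)/def2-SVP in the gas phase is 32.7 kcal/mol above the minimum at the reactant end of the path, with C3-C5 at 1.72 Å (bond order 0.67), C4-O2 at 2.25 Å (0.24).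

The next thing to ask is how high this point stands. The climb comes out as a 32.7 kcal/mol barrier in electronic energy above the minimum at the reactant end of the path at B3LYP-D3(BJ)/def2-SVP in the gas phase. Beside it stands a 38.4 kcal/mol barrier in electronic energy above the minimum at the reactant end of the path at ωB97M-V/def2-TZVP//B3LYP-D3(BJ)/def2-SVP in the gas phase. As for the height, the blind forecast of 38.0 kcal/mol for the barrier in electronic energy above the minimum at the reactant end of the path at B3LYP-D3(BJ)/def2-SVP in the gas phase was 5.3 kcal/mol too high. Turning to where the saddle point sits, the blind forecast that the transition state would be central holds: judged by how far the bond changes have come, the transition state is central.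

Do the two bonds change together, or one after the other? Follow each bond on its own along the path. C4-O2 is half changed at 37% of the stretch of the path in which the bonds change. C3-C5 is half changed at 65% of that stretch. The blind forecast that C4-O2 would change before C3-C5 along the path holds: along the path C3-C5 lags behind C4-O2.

Now move further along the path and look at the same two bonds once more. On the computed path, at 96% of the stretch of the path in which the bonds change the electronic energy at B3LYP-D3(BJ)/def2-SVP in the gas phase is 17.5 kcal/mol above the minimum at the reactant end of the path, with C3-C5 at 2.34 Å (bond order 0.11), C4-O2 at 2.52 Å (0.02). At 96% of that stretch the path is not yet at its end: the energy there lies 16.3 kcal/mol above the minimum at the product end of the path. The calculation finds a reaction energy of 1.2 kcal/mol in electronic energy between the minima at the two ends of the path at B3LYP-D3(BJ)/def2-SVP in the gas phase.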